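In `COC(OC)[CH2:6][OH:7]`, C6 carries O7 and H6, O7 carries H7, and the neighbouring carbon bears two methoxy groups. In `C[C:3](C(F)(F)F)=[O:8]`, C3 is double-bonded to O8 and bears a methyl group and a trifluoromethyl group. The reaction as drawn is `COC(OC)[CH2:6][OH:7].C[C:3](C(F)(F)F)=[O:8]>>COC(OC)[CH:6]=[O:7].C[C@H:3](C(F)(F)F)[OH:8]`. The step drawn here, read from left to right, is an uncatalysed transfer of two hydrogens from an alcohol to a carbonyl group. The bonds H6-C6 and O7-H7 break, while H6-C3 and H7-O8 form; C6-O7 rises to a double bond and C3-O8 drops to a single bond.

The forecaster pictured both hydrogens moving in one concerted motion. It reasoned that no metal or acid would assist the carbonyl group. It expected H6 to reach a neutral C3 while a carbon-hydrogen bond and an oxygen-hydrogen bond stretched in the same transition state. The forecaster expected the trifluoromethyl group to lower the barrier somewhat, because it should make C3 strongly electrophilic and should stabilise the charge building on O8.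

Two effects should compete in the reaction energy. The forecaster reasoned that turning a primary alcohol into an aldehyde and a ketone into a secondary alcohol would normally cost a little energy, since the ketone carbonyl would be the more stabilised one. It thought that the trifluoromethyl group next to C3 would destabilise that carbonyl group and would make its reduction unusually favourable. The forecaster concluded that the step would run downhill.

The level is ωB97M-V/def2-TZVP//B3LYP-D3(BJ)/def2-SVP in the gas phase and the energies are given in electronic energy, unless something else is named; a barrier is counted from the separated molecules. The calculation gives a barrier in electronic energy above the separated molecules at ωB97M-V/def2-TZVP//B3LYP-D3(BJ)/def2-SVP in the gas phase that comes to 28.8 kcal/mol. On the height of the climb: the blind forecast of 42.0 kcal/mol for the barrier in electronic energy above the separated molecules at ωB97M-V/def2-TZVP//B3LYP-D3(BJ)/def2-SVP in the gas phase lies 13.2 kcal/mol over the calculated value.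

A second starting point yields a barrier in electronic energy above the complex of the two partners at ωB97M-V/def2-TZVP//B3LYP-D3(BJ)/def2-SVP in the gas phase that comes to 35.8 kcal/mol. Counted from the complex of the two partners the barrier in electronic energy at B3LYP-D3(BJ)/def2-SVP in the gas phase is 11.8 kcal/mol higher than counted from the separated molecules. The depth of the complex is no sharp number here: in a double-zeta basis close partners borrow each other's basis functions, and that lowers both the complex and the transition state by a few kcal/mol against the separated molecules.

The next question is the level of theory, with the geometries kept. Side by side, the barrier in electronic energy above the separated molecules in the gas phase, always with the saddle point and the minima on both sides as optimised at B3LYP-D3(BJ)/def2-SVP, comes to 18.8 kcal/mol at B3LYP-D3(BJ)/def2-SVP, 27.6 kcal/mol at M06-2X/6-311+G(d,p), 22.5 kcal/mol at ωB97X-D/def2-SVP, 28.0 kcal/mol at ωB97X-D/def2-TZVP and 28.8 kcal/mol at ωB97M-V/def2-TZVP. Measured against the level of the geometries, going from B3LYP-D3(BJ)/def2-SVP to ωB97X-D/def2-SVP//B3LYP-D3(BJ)/def2-SVP, in electronic energy in the gas phase, raises the barrier, counted from the separated molecules, by 3.6 kcal/mol. Likewise, going from B3LYP-D3(BJ)/def2-SVP to ωB97X-D/def2-TZVP//B3LYP-D3(BJ)/def2-SVP, in electronic energy in the gas phase, raises the barrier, counted from the separated molecules, by 9.1 kcal/mol. In the same way, going from B3LYP-D3(BJ)/def2-SVP to M06-2X/6-311+G(d,p)//B3LYP-D3(BJ)/def2-SVP, in electronic energy in the gas phase, raises the barrier, counted from the separated molecules, by 8.8 kcal/mol.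

The path ends with a reaction energy of -1.1 kcal/mol in electronic energy between the minima at the two ends of the path at ωB97M-V/def2-TZVP//B3LYP-D3(BJ)/def2-SVP in the gas phase. The same minima also yield a reaction energy of 0.2 kcal/mol in electronic energy between the minima at the two ends of the path at B3LYP-D3(BJ)/def2-SVP in the gas phase. The separated molecules yield a reaction energy of 0.3 kcal/mol in electronic energy between the separate, relaxed molecules of the two sides at ωB97M-V/def2-TZVP//B3LYP-D3(BJ)/def2-SVP in the gas phase. Regarding the balance of the step, the blind forecast of -4.0 kcal/mol for the reaction energy in electronic energy between the separate, relaxed molecules of the two sides at ωB97M-V/def2-TZVP//B3LYP-D3(BJ)/def2-SVP in the gas phase lies 4.3 kcal/mol under the calculated value.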